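What can be read off the drawing before any number is asked for? In `C1CC1[C@@H:7]([CH:8]=[CH2:4])[S:3][C:6]#[N:9]>>C1CC1/[CH:7]=[CH:8]/[CH2:4][N:9]=[C:6]=[S:3]` the carbon C7 carries a hydrogen, the sulfur S3 of the thiocyanate, the alkene carbon C8 and a cyclopropyl ring. The other molecule, `[CH2:4]=[CH:8][C@@H:7]([S:3][C:6]#[N:9])C1CCCC1`, has a cyclopentyl group on C7 in place of that ring, and the two differ in nothing else. The bonds that must change can be read off as well: N9-C4 forms, S3-C7 breaks, C7-C8 and S3-C6 rise to double bonds, C6-N9 drops to a double bond and C8-C4 drops to a single bond. The varied group therefore sits directly on a reacting atom, the one that gives up S3.

What could a ring on that carbon do? The forecaster reasoned that C7 should turn trigonal and take on some positive character as the sulfur leaves. It expected the bent bonds of a cyclopropyl ring to conjugate with such a centre. The forecaster judged that a cyclopentyl group would offer only weak stabilisation. The forecaster expected the cyclopropyl member to have the lower barrier and guessed a figure for the gap.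

The setting, unless another is named: electronic energy, ωB97M-V/def2-TZVP//B3LYP-D3(BJ)/def2-SVP, the gas phase; a barrier is measured from the reactant at its lowest located minimum. On the direction of the effect, the blind forecast that the cyclopropyl member would have the lower barrier holds: the barrier in electronic energy above the reactant at its lowest located minimum at ωB97M-V/def2-TZVP//B3LYP-D3(BJ)/def2-SVP in the gas phase for the cyclopropyl member, 23.5 kcal/mol, is lower than that for the cyclopentyl member, 24.8 kcal/mol. How far apart do the two members stand? The barrier in electronic energy above the reactant at its lowest located minimum at ωB97M-V/def2-TZVP//B3LYP-D3(BJ)/def2-SVP in the gas phase of the cyclopropyl member lies 1.3 kcal/mol below that of the cyclopentyl member. The blind forecast of 1.5 kcal/mol for the gap by which the cyclopropyl member would lie below the other, both barriers taken in electronic energy above the reactant at its lowest located minimum at ωB97M-V/def2-TZVP//B3LYP-D3(BJ)/def2-SVP in the gas phase, came out 0.2 kcal/mol too large, which counts as a hit.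

A gap in energy alone leaves open what happens at each transition state, and that has to be looked at member by member. Bond orders are Wiberg bond orders in the IAO basis and charges are IAO charges, at B3LYP-D3(BJ)/def2-SVP. The bond to ask about is S3-C7, on the carbon that bears the ring; then comes N9-C4. At the transition state of the cyclopropyl member, S3-C7 is further along than N9-C4. In the other member, S3-C7 is further along than N9-C4 at the transition state of the cyclopentyl member.

Do the progress of these bonds and the charges on the reacting atoms differ from one member to the other? The two members are about the same in the share of its change in bond order that N9-C4 has made, the share of its change in bond order that S3-C7 has made, the charge on N9, the charge on S3, the charge on C7 and the charge on C4, all at the transition state. Where on the path does the saddle point stand? The transition state is central in both members.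

And where does the step end? The reaction energy in electronic energy between the reactant and the product, each at its lowest located minimum at ωB97M-V/def2-TZVP//B3LYP-D3(BJ)/def2-SVP in the gas phase for the cyclopentyl member, -4.4 kcal/mol, and that for the cyclopropyl member, -4.9 kcal/mol, are about the same.

One check remains: what do the two members show at the level used for the geometries? The barrier in electronic energy above the reactant at its lowest located minimum at B3LYP-D3(BJ)/def2-SVP in the gas phase for the cyclopropyl member, 14.2 kcal/mol, is lower than that for the cyclopentyl member, 16.3 kcal/mol.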